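`C=[C:3]([OH:2])[C:6](C)(N)[O:8]C`

A: Four atoms make the ring: C3, O2, C6 and O8. The reaction is `C=[C:3]([OH:2])[C:6](C)(N)[O:8]C>>C=[C:3]([O:8]C)[C:6](C)(N)[OH:2]`.

B: What does each carbon carry in the reactant?

A: C3 carries the methylene end through a double bond, the hydroxyl oxygen O2 and C6. C6 carries O8 with its methyl group, a second methyl group and the amino group.

B: And the bonds inside the ring?

A: C6-O8 breaks and C3-O2 breaks. C6-O2 forms and C3-O8 forms. The two oxygens trade carbons: in the product O8 stands on C3, with its methyl group, and O2 stands on C6.

B: Then the path is ours to follow. Give me the conventions for the numbers.

A: Energies are given in electronic energy at B3LYP-D3(BJ)/def2-SVP in the gas phase, unless something else is named, and a barrier is counted from the minimum at the reactant end of the path. For the ring bonds, the bond orders are of Wiberg's kind, in the IAO basis and the charges are IAO charges.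

B: How long are C6-O8 and C3-O2, and how far is O2 from C6 and O8 from C3, at a point on the climb?

A: 26% into the stretch of the path in which the bonds change, the electronic energy at B3LYP-D3(BJ)/def2-SVP in the gas phase stands at 49.2 kcal/mol above the minimum at the reactant end of the path; C6-O2 is 2.21 Å long (bond order 0.03), C3-O8 is 2.28 Å long (0.03), C6-O8 is 1.91 Å long (0.55), C3-O2 is 1.51 Å long (0.90).

B: Do C6-O8, C3-O2, C6-O2 and C3-O8 change together or one after the other?

A: Along the path C6-O8 changes before C6-O2, and along the path C3-O2 changes before C6-O2. Along the path C3-O8 lags behind C6-O8. Along the path the bonds change in one stage.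

B: Where along the stretch is each breaking bond at its midpoint, C6-O8 and C3-O2?

A: C6-O8 is half changed at 34% of the stretch of the path in which the bonds change, and C3-O2 is half changed at 50% of that stretch.

B: And the new bonds, C3-O8 and C6-O2?

A: C3-O8 is half changed at 65% of that stretch, and C6-O2 is half changed at 72% of that stretch.

B: Where does the transition state lie for this ring of C3, O2, C6 and O8?

A: The transition state comes at 57% of that stretch. Judged by how far the bond changes have come at the transition state, 51% on average (under 40% early, over 60% late), the transition state is central; the per cent of the stretch says where it lies on the way, which is another measure.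

B: Which bond on C6 has come further there?

A: C6-O8 is further along than C6-O2 at the transition state.

B: And which on C3?

A: At the transition state, C3-O8 is less advanced than C3-O2.

B: How high is that saddle point?

A: The calculation gives a barrier in electronic energy above the minimum at the reactant end of the path at B3LYP-D3(BJ)/def2-SVP in the gas phase that comes to 92.3 kcal/mol. Beside it stands a barrier in electronic energy above the minimum at the reactant end of the path at ωB97M-V/def2-TZVP//B3LYP-D3(BJ)/def2-SVP in the gas phase that comes to 95.2 kcal/mol.

B: What do C3-O8 and C6-O2 show at the close of the stretch?

A: 100% into the stretch of the path in which the bonds change, the electronic energy at B3LYP-D3(BJ)/def2-SVP in the gas phase stands at 25.0 kcal/mol above the minimum at the reactant end of the path; C6-O2 is 1.68 Å long (bond order 0.77), C3-O8 is 1.42 Å long (0.96), C6-O8 is 2.30 Å long (0.03), C3-O2 is 2.33 Å long (0.02). At 100% of that stretch the path is not yet at its end: the energy there lies 23.8 kcal/mol above the minimum at the product end of the path. The calculation finds a 1.2 kcal/mol reaction energy in electronic energy between the minima at the two ends of the path at B3LYP-D3(BJ)/def2-SVP in the gas phase.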